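`FC(F)(F)[C:6]1=[C:5](C(F)(F)F)[C@:1]2(c3ccccc3Cl)O[C@H:3]1[CH:8]=[CH:7]2>>FC(F)(F)[c:6]1[c:5](C(F)(F)F)[c:1](-c2ccccc2Cl)o[cH:3]1.[CH:7]#[CH:8]`

`Fc1cccc([C@:1]23O[C@H:3]([CH:8]=[CH:7]2)[C:6](C(F)(F)F)=[C:5]3C(F)(F)F)c1>>Fc1cccc(-[c:1]2o[cH:3][c:6](C(F)(F)F)[c:5]2C(F)(F)F)c1.[CH:7]#[CH:8]`

One class holds both reactions shown: taken from left to right as drawn, either one is a retro-Diels-Alder loss of an alkyne from a 7-oxanorbornadiene to a furan.

The two reactions differ in one group on C1: a 2-chlorophenyl group in the 2-chlorophenyl member, a 3-fluorophenyl group in the 3-fluorophenyl member. The left-hand side of each reaction holds one bicyclic molecule, in which the bridgeheads C1 and C3 are joined by three bridges: a single oxygen atom, the C5=C6 unit and the C7=C8 unit. C5 and C6 each carry a trifluoromethyl group. The right-hand side holds two molecules: a furan, whose five-membered ring consists of C1, C5, C6, C3 and the oxygen atom, and ethyne, made up of C7 and C8. In both reactions, C1-C7 and C3-C8 break, and no pair of atoms that was unbonded on the left-hand side is bonded on the right-hand side. C1-C5 and C6-C3 each rise to a double bond, C5-C6 drops to a single bond, and C8-C7 rises to a triple bond. The changed group stands on C1 on both sides, directly on an atom whose bonds change: on a bridgehead at the left, on a furan carbon next to the oxygen atom at the right. The halogen of the group lies further off: in the 2-chlorophenyl member, chlorine is on the ring carbon adjacent to the one bonded to C1; in the 3-fluorophenyl member, fluorine is one ring position beyond that.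

Structures are not part of the comparison: reactants and products are the gas-phase ones in both media; lower means further towards the negative; at 1.0 kcal/mol or less apart, two reaction energies are too close to call; the reaction energies compared are electronic ones, from the single level B3LYP-D3(BJ)/def2-SVP; one definition serves both members: right-hand side less left-hand side, taken between the separate, relaxed molecules of the two sides.

In the gas phase, 13.3 kcal/mol is computed as the reaction energy of the 2-chlorophenyl member, 12.1 kcal/mol as that of the 3-fluorophenyl member: a difference of 1.2 kcal/mol, and the 3-fluorophenyl member lies lower.

Taken in a conductor-like polarizable continuum model of toluene, the reaction energy is 11.9 kcal/mol in the 2-chlorophenyl member's case and 11.2 kcal/mol in the 3-fluorophenyl member's: too close to call, the difference being 0.7 kcal/mol.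

The difference, the 3-fluorophenyl member's reaction energy less the 2-chlorophenyl member's, is what a formal exchange would cost or give: the 3-fluorophenyl member's reaction forwards together with the 2-chlorophenyl member's backwards.

The step from the gas phase to the conductor-like model of toluene changes the reaction energy of the 2-chlorophenyl member by -1.4 kcal/mol and that of the 3-fluorophenyl member by -0.9 kcal/mol; the difference between the two changes by 0.5 kcal/mol, from -1.2 kcal/mol to -0.7 kcal/mol.

Within the class (202 counted pairs from 157 reactions), by size, reaction energies shift by 0.6 kcal/mol in the median and differences change by 0.2 kcal/mol; eight in ten differences change by no more than 0.4 kcal/mol; a lower member can be named in the gas phase in 108 pairs: in the conductor-like model of toluene the same member is lower in 101, the other in none, and the call is too close in 7; this pair is part of that count.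

If the pair is a new one of this class, the difference in the gas phase serves as the estimate in the conductor-like model of toluene, to within 0.4 kcal/mol eight times out of ten; the lower member stays the lower in 101 of 108 pairs that can be ranked; single reaction energies are shifted at least twice as much, 0.6 kcal/mol against 0.2 kcal/mol in the median; whether the continuum model is right in itself, these counts do not say.

Carried over unchanged, this pair's difference would be off by 0.5 kcal/mol, outside the 0.4 kcal/mol allowed; in the gas phase the lower reaction energy belongs to the 3-fluorophenyl member; in the conductor-like model of toluene the call is too close.

How often such an estimate holds was counted on some computed cases of the class; for further cases it may hold less often.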